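As drawn in `C[CH:7]([N:8](N)[N:2]=O)[CH3:1]>>C/[CH:7]=[N:8]\N.O=[N:2][CH3:1]`, N8 carries three groups: an isopropyl group through C7, an amino group, and a nitroso group through N2. The bonds that change in this step: a carbon-nitrogen bond forms, a carbon-carbon bond breaks, a nitrogen-nitrogen bond breaks and a carbon-nitrogen single bond becomes a double bond; the members of its class, steps that start from one molecule, drawn from a public data set and recomputed here, share this pattern. Of a structure only the changing bonds, and which of them have an atom in common, decide on membership; 9 non-hydrogen atoms is the largest member's size. The reactant `C[CH:7]([CH3:1])[N:8](N)[N:2]=O` is one open-chain molecule with no ring and no formal charge. C7 is the central carbon of the isopropyl group and bears one hydrogen and two methyl groups; C1 is the carbon of one of these, and the other has no label. N2 bears a doubly bonded oxygen and no hydrogen, and N8 bears no hydrogen either. The methyl group of C1 changes its partner: C7-C1 breaks and C1-N2 forms as a new bond. N8-N2 breaks in the same step, which parts the nitroso nitrogen from N8, and C7-N8 rises to a double bond. One molecule gives two. The first product, `C/[CH:7]=[N:8]\N`, is the hydrazone of acetaldehyde, with C7 now bearing one methyl group and one hydrogen. The second, `[CH3:1][N:2]=O`, is nitrosomethane, new in it the bond that puts the methyl carbon C1 on N2. At the saddle point the reacting atoms C7, C1, N2 and N8 form a ring of four atoms. One level throughout, B3LYP-D3(BJ)/def2-SVP, geometries and harmonic frequencies included; 298.15 K, an ideal gas at 1 atm; in this class one molecule passes through the saddle point; each barrier is taken from the minimum at the reactant end of the path. The Gibbs free energy of activation is the electronic barrier plus the changes in zero-point energy and thermal enthalpy, plus the entropy term, which is minus the temperature times the change in entropy. For this step the calculation gives 76.0 kcal/mol in electronic energy and 73.0 kcal/mol in free energy: its correction is -3.0 kcal/mol. Counted over 55 of the class's steps, the correction has a median of -2.7 kcal/mol; the middle four fifths reach from -4.3 kcal/mol to -1.0 kcal/mol; the step told here lies inside that range. For a further step of the class: its electronic barrier less 2.7 kcal/mol, margin 1.7 kcal/mol: enough in at least four of five counted steps. What the median correction gives here, 73.3 kcal/mol, misses the computed 73.0 kcal/mol by 0.3 kcal/mol: inside the margin.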